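Which bonds have to be made and broken, by their labels, in `C[N+:1](C)([CH2-:2])[CH2:3][CH:7](C)C>>C[N:1](C)[CH3:2].C[C:7](C)=[CH2:3]`? H7-C2 forms; H7-C7 and C3-N1 break.

The step drawn here, read from left to right, is an alpha',beta elimination of a free ammonium ylide over five centres, the ylide carbon taking the beta hydrogen, giving an alkene and a tertiary amine.

What does the reactant carry at its reacting atoms? In `[CH2-:2][N+:1](C)(C)[CH2:3][CH:7](C)C`, N1 bears the formal positive charge and four carbons: two methyl groups, C2 and C3. C2 is a methylene carbon with the formal negative charge. C3 is a methylene carbon joined to C7, and C7 bears H7 and two methyl groups.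

What is new in the products? In `C[N:1](C)[CH3:2]`, C2 is a methyl group holding the former H7, and N1 is neutral with three methyl groups. C7-C3 rises to a double bond in `[CH2:3]=[C:7](C)C`, and C3 is now a methylene end.

Counted from the reactant at its lowest located minimum: electronic energies, gas phase, geometries from B3LYP-D3(BJ)/def2-SVP throughout. Between B3LYP-D3(BJ)/def2-SVP and ωB97M-V/def2-TZVP this step's barrier moves by +8.3 kcal/mol: from 5.2 kcal/mol to 13.5 kcal/mol. The median move among 35 steps of its class computed alike is +9.1 kcal/mol; between +6.4 kcal/mol and +10.0 kcal/mol fall eight of ten moves: this step lies inside that span. What carries over to a next step computed alike is the barrier at B3LYP-D3(BJ)/def2-SVP plus the class's median, with an allowance of 2.7 kcal/mol, as an estimate of the barrier at ωB97M-V/def2-TZVP: among the steps counted the allowance covered eight of ten or more. On this step itself the barrier at B3LYP-D3(BJ)/def2-SVP lies 8.3 kcal/mol from the one at ωB97M-V/def2-TZVP; the median added brings it to 14.3 kcal/mol, 0.8 kcal/mol away: within the allowance. The 35 steps counted include this step.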